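The forecaster could see the two drawn reactants, the two drawn products, the list of bonds that change and the setting of the calculation; it could see no energy, no length and no bond order. The reactants are `[H]/N=[CH:7]/C` and `[H]/N=[C:5](/C)[N:3](N)N`. In one reactant the imine carbon C7 bears a methyl group and the hydrogen H7. In the other reactant the imine carbon C5 bears a methyl group and the nitrogen N3, and N3 in turn bears two amino groups. The products are `[H]/N=[C:5](C)\[C:7](C)=N/[H]` and `N[NH:3]N`. Setting the two sides next to each other gives four changes. C5-C7 forms and joins the two imine carbons. N3-H7 forms and puts the hydrogen on the central nitrogen of the three-nitrogen chain. C7-H7 breaks, and N3-C5 breaks. The four reacting atoms, C5, C7, H7 and N3, make up a ring of four atoms at the transition state.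

From these structures the forecaster reasoned toward a barrier. It reasoned that the bond from the imine carbon to its hydrogen should be strong and unpolarised. It thought that the hydrogen would have to reach a nitrogen that is still attached to its carbon, and that a ring of four atoms would give poor orbital overlap at every centre. The forecaster judged C5 to be somewhat electrophilic, which should help the approach of C7, and it thought that the lone pair on N3 could accept the hydrogen. In the forecaster's view neither effect could help such an arrangement by much, so a costly step was expected. On the energy balance the forecaster argued that one carbon-nitrogen and one carbon-hydrogen bond would be traded for a carbon-carbon and a nitrogen-hydrogen bond, so that the two sides should lie close in energy. The forecaster concluded that the transition state should therefore be central. It pictured the hydrogen somewhere near the middle between its two partners, so that C7-H7 would be stretched but not yet broken. The forecaster expected the new carbon-carbon contact to be developing but still long.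

The energies are electronic energies at B3LYP-D3/TZVP in the gas phase, each side as the set optimised it, each molecule on its own: the energies and the saddle point come from the RGD1 data set, which assigned the saddle point to this reaction with a trained classifier and reports no path followed from it at a DFT level. Ours are the bond orders (Wiberg, IAO basis) and the IAO charges, at B3LYP-D3(BJ)/def2-SVP on the set's geometries.

The geometry of the four-atom ring comes before the energies. For the contact between the two imine carbons, the optimised saddle point has C5-C7 measuring 2.31 Å at the transition state. On this distance, the forecast of 2.05 Å for C5-C7 was 0.26 Å too short. The bond from C7 to the hydrogen is the next to ask about, and the structure shows C7-H7 measuring 1.70 Å. The forecast of 1.40 Å for C7-H7 was 0.30 Å too short. The other two sides of the ring are N3-H7 measuring 1.11 Å and N3-C5 measuring 1.73 Å.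

Bond orders say what these distances mean for the bonding. Among the two forming bonds, the bond order of C5-C7 at the transition state, 0.27, is smaller than that of N3-H7, 0.61. Among the two breaking bonds, the bond order of C7-H7 at the transition state, 0.21, is smaller than that of N3-C5, 0.62. Each bond order can be set against its values in reactant and product, which gives a share of the change. For the bonds to hydrogen, C7-H7 has made 78% of its change in bond order at the transition state, and N3-H7 has made 67% of its change in bond order. For the two bonds at C5, N3-C5 has made 43% of its change in bond order, and C5-C7 has made 28% of its change in bond order. Two pairs can be compared directly: at the transition state, C7-H7 is further along than C5-C7, and at the transition state, N3-C5 is less advanced than N3-H7. How evenly the four changes are spread is expressed by a synchronicity of 0.77 at the transition state. Over the whole ring, the four forming and breaking bonds have made 54% of their change in bond order on average at the transition state. As to where the saddle point stands between the two sides, the blind forecast that the transition state would be central holds: the transition state is central.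

The energies remain. Between reactants and products the calculation finds a 2.6 kcal/mol reaction energy. The back reaction has a reverse barrier above the separate products that comes to 73.0 kcal/mol. In the forward direction the saddle point amounts to a 75.6 kcal/mol barrier above the separate reactants. For this last quantity, the blind forecast of 52.0 kcal/mol for the barrier was 23.6 kcal/mol too low.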